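The frontier orbital energies of the two molecules in `c1csc([C:5]#[N+:4][O-:9])c1.COC(=O)[C:1](Br)=[CH2:6]>>COC(=O)[C@@:1]1(Br)[C:5](c2cccs2)=[N:4][O:9][CH2:6]1` open the analysis. As drawn, from left to right, this step is a 1,3-dipolar cycloaddition of a nitrile oxide to an alkene. Partner A is `[O-:9][N+:4]#[C:5]c1cccs1`, which bears N4, C5 and O9, and partner B is `[CH2:6]=[C:1](Br)C(=O)OC`, which bears C1 and C6. The calculation places the HOMO of partner A at -6.3 eV at B3LYP-D3(BJ)/def2-SVP and the LUMO of partner A at -1.7 eV at B3LYP-D3(BJ)/def2-SVP. Next come the HOMO of partner B at -7.2 eV at B3LYP-D3(BJ)/def2-SVP and the LUMO of partner B at -1.7 eV at B3LYP-D3(BJ)/def2-SVP. Which pairing of a filled orbital with an empty one has the narrower gap? The gap from the HOMO of partner B to the LUMO of partner A at B3LYP-D3(BJ)/def2-SVP, 5.5 eV, is larger than the gap from the HOMO of partner A to the LUMO of partner B at B3LYP-D3(BJ)/def2-SVP, 4.6 eV.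

The drawn structures fix what has to change. Two bonds form, C5-C1 and O9-C6. The product holds a ring of five atoms, C5-N4 drops from a triple to a double bond, and C1-C6 drops to a single bond. Bromine and the ester group both stand on C1, while C6 is a methylene end. C5 carries the thiophene ring and is bonded to N4, which is bonded to O9. Three questions are open: how long are the new bonds at the saddle point, how far has each come, and which partner gives electrons?

The optimised saddle point has C5-C1 at 2.26 Å and O9-C6 at 2.06 Å at the transition state. The finished ring has C5-C1 measuring 1.52 Å at the product end of the path and O9-C6 measuring 1.43 Å. By bond order is meant the Wiberg bond order in the IAO basis, by charge the IAO charge, at B3LYP-D3(BJ)/def2-SVP. C5-C1 has made 27% of its change in bond order at the transition state, and O9-C6 has made 36% of its change in bond order. On average the two forming bonds stand at 31% of their change in bond order, and the saddle point is early. What of the bonds already present in the two molecules? At this point the structure shows a bond order of 2.05 for C5-N4 at the transition state, a bond order of 1.52 for C1-C6 and a bond order of 1.37 for O9-N4. How is the motion along the path shared between the two new bonds? The saddle point has a single imaginary frequency of 428i cm-1. C5-C1 makes up 58% of the stretching of the two forming bonds in the imaginary mode, and O9-C6 makes up 42% of the stretching of the two forming bonds in the imaginary mode. How many stages does the path have? The path has a single stage. In which direction has charge moved by this point? Partner A has given up 0.05 e of charge at the transition state, and partner B has taken up 0.05 e of charge at the transition state.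

Now the energies: what follows is electronic energy at PBE0-D3(BJ)/def2-SVP on geometries from B3LYP-D3(BJ)/def2-SVP in the gas phase, with each barrier counted from the separated molecules, wherever nothing else is named. How high is the barrier? The step has a barrier that comes to 5.6 kcal/mol above the separated molecules, in electronic energy at PBE0-D3(BJ)/def2-SVP//B3LYP-D3(BJ)/def2-SVP in the gas phase. What does it cost to bend each partner into shape? The electronic distortion energy of partner B at B3LYP-D3(BJ)/def2-SVP in the gas phase, 6.5 kcal/mol, is smaller than that of partner A, 20.4 kcal/mol. In the balance of costs and attraction, the 20.4 kcal/mol of electronic energy to distort partner A, the 6.5 kcal/mol of electronic energy to distort partner B and the electronic interaction energy of -21.9 kcal/mol between them add up to the barrier of 5.0 kcal/mol in electronic energy above the separated molecules at B3LYP-D3(BJ)/def2-SVP in the gas phase. Where does the step end? It ends with a -47.2 kcal/mol reaction energy between the separate, relaxed molecules of the two sides, in electronic energy at PBE0-D3(BJ)/def2-SVP//B3LYP-D3(BJ)/def2-SVP in the gas phase.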